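How far along its path does the saddle point of this step lie, and does it stand with the other steps of its class? The step as drawn is `CC(=O)[N-:7][N+:3](C)=[CH2:8].C[C:1](C)=[CH2:4]>>CC(=O)[N:7]1[N:3](C)[CH2:8][C:1](C)(C)[CH2:4]1`. In `[CH2:8]=[N+:3](C)[N-:7]C(C)=O`, N7 carries the acetyl group and the formal negative charge. Next to it stands N3, which carries a methyl group and the formal positive charge and is double-bonded to C8, a methylene carbon. In `[CH2:4]=[C:1](C)C`, C1 carries two methyl groups, and C4 is the methylene carbon at the other end of the double bond. As drawn, from left to right, this step is a 1,3-dipolar cycloaddition of an azomethine imine to an alkene.

The answer begins with the connections. Two bonds form. C8-C1 joins the methylene carbon of the azomethine imine to the alkene carbon that carries the methyl groups, and N7-C4 joins the acylated nitrogen to the methylene carbon of the alkene. C8-N3 drops to a single bond, and C1-C4 drops to a single bond. No hydrogen moves. The nitrogen-nitrogen bond remains in the product `CC(=O)[N:7]1[CH2:4][C:1](C)(C)[CH2:8][N:3]1C`, the acetyl group remains on N7, and the methyl group remains on N3. Both formal charges are gone in the drawn product.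

The product holds a ring of five atoms, read round as N7, N3, C8, C1 and C4. The azomethine imine brings three of these atoms, N7, N3 and C8, and the alkene brings two, C1 and C4. In this ring the two nitrogens are neighbours, and C1 stands between the two methylene carbons. C1 now has four carbon neighbours: its two methyl groups, C8 and C4. C8 has N3 and C1 as neighbours and keeps its two hydrogens, while C4 has C1 and N7 as neighbours and keeps its two hydrogens. N7 has three neighbours in the product: N3, C4 and the carbonyl carbon of the acetyl group, and this makes it an amide nitrogen. N3 also has three: N7, C8 and its methyl group.

How far a bond has come means the share that it has made of its change in Wiberg bond order between the path's two ends; energies are electronic, at B3LYP-D3(BJ)/def2-SVP, in the gas phase, counted from the complex of the two partners. This step's barrier is 11.8 kcal/mol and its reaction energy -37.9 kcal/mol. The saddle point has C8-C1 at 2.23 Å (bond order 0.34) and N7-C4 at 2.26 Å (bond order 0.30). On the mean the two forming bonds have come 33% of their way at the saddle point; the 120 steps of its class computed alike show a median of 31%, eight of ten between 27% and 34%: this step lies at the upper edge of that span, within a point of its end. Halved at the median of their reaction energies, -37.5 kcal/mol, these steps show a median of 31% at the saddle points of the more downhill half and of 32% in the other half: within a point of each other: in this class the two halves do not part; this step is of the more downhill half. Its class beside two others computed alike, in the order of their median reaction energies; each gives that median and the median of how far the bonds have come at the saddle points: this step's class, 120 steps: -37.5 kcal/mol, 31%; a four-electron ring opening of a 2H-oxete, 209 steps: -27.6 kcal/mol, 48%; a 1,3-shift of a silyl group from nitrogen to oxygen, 46 steps: +9.2 kcal/mol, 51%. On a next step of this step's class allow for 4 points to either side of the class's median: eight of ten or more of its steps lie within that.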